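Let's start with the two molecules as drawn. In `COCC[S:1]C`, S1 carries a methyl group and a two-carbon chain that ends in a methoxy group. In `C=CC[CH2:8][Br:4]`, Br4 sits on C8, and C8 is joined to a chain that ends in a terminal double bond. Now write out the whole step: `COCC[S:1]C.C=CC[CH2:8][Br:4]>>C=CC[CH2:8][S@@+:1](C)CCOC.[Br-:4]`. The step drawn here, read from left to right, is a bimolecular alkylation of a sulfide by an alkyl halide to a sulfonium salt. Look at what changes: S1-C8 forms and C8-Br4 breaks. On the right, S1 carries a positive charge and Br4 stands alone as an anion.

How high is the barrier? That sounds like one question, yet a single saddle point can be quoted as several numbers, all correct. Which kind of energy do you mean? And where do you start counting?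

Fix a convention before you name any number: unless something else is named, an energy here is an electronic energy at ωB97M-V/def2-TZVP on geometries from B3LYP-D3(BJ)/ma-def2-SVP (with p functions on hydrogen) in a conductor-like polarizable continuum model of acetonitrile, and a barrier is counted from the separated molecules; the geometries were optimised in that medium too. On that convention, the step has a barrier in electronic energy above the separated molecules at ωB97M-V/def2-TZVP//B3LYP-D3(BJ)/ma-def2-SVP (with p functions on hydrogen) in a conductor-like polarizable continuum model of acetonitrile that comes to 17.4 kcal/mol.

Now walk on from the bare electronic energy through the other kinds. Zero-point energy is the vibrational energy that a molecule keeps even in its lowest vibrational state. With that term included, the calculation arrives at a barrier in electronic energy with zero-point energy above the separated molecules at ωB97M-V/def2-TZVP//B3LYP-D3(BJ)/ma-def2-SVP (with p functions on hydrogen) in a conductor-like polarizable continuum model of acetonitrile that comes to 17.8 kcal/mol. And enthalpy? There you find a barrier in enthalpy above the separated molecules at ωB97M-V/def2-TZVP//B3LYP-D3(BJ)/ma-def2-SVP (with p functions on hydrogen) in a conductor-like polarizable continuum model of acetonitrile that comes to 18.0 kcal/mol. Free energy is the next stop, and here you read a barrier in free energy (harmonic, 1 atm) above the separated molecules at ωB97M-V/def2-TZVP//B3LYP-D3(BJ)/ma-def2-SVP (with p functions on hydrogen) in a conductor-like polarizable continuum model of acetonitrile that comes to 29.6 kcal/mol. What happens when you change the treatment of the low modes? The calculation then offers a barrier in free energy (low modes after Grimme, 1 atm) above the separated molecules at ωB97M-V/def2-TZVP//B3LYP-D3(BJ)/ma-def2-SVP (with p functions on hydrogen) in a conductor-like polarizable continuum model of acetonitrile that comes to 30.8 kcal/mol. The standard state comes last. Change it, and you meet a barrier in free energy (harmonic, 1 M) above the separated molecules at ωB97M-V/def2-TZVP//B3LYP-D3(BJ)/ma-def2-SVP (with p functions on hydrogen) in a conductor-like polarizable continuum model of acetonitrile that comes to 27.7 kcal/mol. Its twin with the other low-mode treatment is a barrier in free energy (low modes after Grimme, 1 M) above the separated molecules at ωB97M-V/def2-TZVP//B3LYP-D3(BJ)/ma-def2-SVP (with p functions on hydrogen) in a conductor-like polarizable continuum model of acetonitrile that comes to 29.0 kcal/mol.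

So much for the kinds of energy; what about the starting point? Until now your zero has been the pair of separated molecules. The two partners also form a complex, and that minimum at the reactant end of the path is a starting point of its own. From there you read a barrier in electronic energy above the complex of the two partners at ωB97M-V/def2-TZVP//B3LYP-D3(BJ)/ma-def2-SVP (with p functions on hydrogen) in a conductor-like polarizable continuum model of acetonitrile that comes to 21.4 kcal/mol. In free energy, the same start gives a barrier in free energy (harmonic, 1 atm) above the complex of the two partners at ωB97M-V/def2-TZVP//B3LYP-D3(BJ)/ma-def2-SVP (with p functions on hydrogen) in a conductor-like polarizable continuum model of acetonitrile that comes to 22.4 kcal/mol. How far apart do the two zeros lie? Counted from the complex of the two partners the barrier in electronic energy at B3LYP-D3(BJ)/ma-def2-SVP (with p functions on hydrogen) in a conductor-like polarizable continuum model of acetonitrile is 4.8 kcal/mol higher than counted from the separated molecules. One caution: in a basis of this size each partner borrows the other's basis functions once the two are close, which lowers the complex and the transition state by a few kcal/mol against the separated molecules (basis-set superposition).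

And where does the step lead? The step ends with a reaction energy in electronic energy between the minima at the two ends of the path at ωB97M-V/def2-TZVP//B3LYP-D3(BJ)/ma-def2-SVP (with p functions on hydrogen) in a conductor-like polarizable continuum model of acetonitrile that comes to -8.4 kcal/mol. The path also shows a reaction energy in electronic energy between the minima at the two ends of the path at B3LYP-D3(BJ)/ma-def2-SVP (with p functions on hydrogen) in a conductor-like polarizable continuum model of acetonitrile that comes to -8.5 kcal/mol.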